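`C[C:1]1=[C:2](c2ccccc2F)[CH2:5]C[CH2:9]1`

What does this step do to its atoms, and what barrier goes with it?

Start from the drawing, where a methyl group sits on C1 and a phenyl group with fluorine at its ortho position sits on C2 of the reactant: `C[C:1]1=[C:2](c2ccccc2F)[CH2:5]C[CH2:9]1>>C[C:1]1=[CH:9]C[CH:5]=[C:2]1c1ccccc1F.[H][H]`. As drawn, from left to right, this step is a loss of dihydrogen from a five-membered ring (a 1,4-elimination across the ring).

The double bond of the reactant lies between C1 and C2, the two ring atoms that carry those groups. Beside them stand the two reacting carbons: C5 is a ring methylene bonded to C2, and C9 is a ring methylene bonded to C1. A third ring methylene links C5 to C9. C5 bears H5 and C9 bears H9, each with a second hydrogen on the same carbon. The C5-H5 bond breaks, the C9-H9 bond breaks, and H5-H9 forms, giving dihydrogen as one product. C2-C1 drops to a single bond, C5-C2 rises to a double bond, and C1-C9 rises to a double bond. The other product is new in its ring with two double bonds, and C5 and C9 now bear one hydrogen each.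

Electronic energies in the gas phase, barriers from the reactant at its lowest located minimum; both levels on geometries from B3LYP-D3(BJ)/def2-SVP. From M06-2X/def2-TZVP to ωB97M-V/def2-TZVP this step's barrier goes from 66.2 kcal/mol to 65.3 kcal/mol: by -0.9 kcal/mol. Among the 266 steps of its class computed alike the median move is -1.1 kcal/mol; between -1.7 kcal/mol and -0.9 kcal/mol lie eight of ten: this step lies at the upper edge of that span. The class's median added to the barrier at M06-2X/def2-TZVP estimates the barrier at ωB97M-V/def2-TZVP for a next step computed alike, 0.6 kcal/mol being the allowance: in eight of ten cases or more a counted step stayed within the allowance. With nothing added this step's barriers at M06-2X/def2-TZVP and at ωB97M-V/def2-TZVP lie 0.9 kcal/mol apart; with the median added the sum reads 65.1 kcal/mol and misses by 0.2 kcal/mol: within the allowance. The 266 steps counted include this step.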